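Notes to self on this one: groups around the reacting atoms, straight off the drawing: `CCC[C:5]1=[C:7](C)[N:4](C)[C:8](=[O:6])[C:3]1=O>>CCC[C:5](/[C:7](C)=[N:4]/C)=[C:3]=O.[C-:8]#[O+:6]`. As drawn, from left to right, this step is a loss of carbon monoxide from a pyrrole-2,3-dione to an imidoylketene.

The reactant is a five-membered ring of C3, C5, C7, N4 and C8, with a carbon-carbon double bond between C5 and C7. C5 bears the propyl group, and C7 bears a methyl group. N4 bears a second methyl group and carries no hydrogen. C8 and C3 are neighbouring carbonyl carbons in the ring: C8 holds O6 and is joined to N4, while C3 holds an unlabelled oxygen and is joined to C5. None of the bonds to the propyl group, to either methyl group or to the oxygen on C3 changes in this step.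

Two bonds break, N4-C8 and C8-C3, and these are exactly the two ring bonds of C8. With both gone, the ring is open and C8 departs with O6 as carbon monoxide. C8-O6 is a double bond in the reactant and a triple bond in that small molecule, drawn with a formal minus on C8 and a formal plus on O6.

The open chain that remains has two new units. C3-C5 rises to a double bond, and C3, still holding its oxygen, is now the central carbon of a ketene unit. N4-C7 rises to a double bond, which gives an imine with a methyl group on each of its two atoms. C5-C7 drops to a single bond and is the link between these units, and C5 now bears the propyl group, C3 and C7.

Counted from the reactant at its lowest located minimum; in this class one molecule passes through the saddle point; all at B3LYP-D3(BJ)/def2-SVP, geometries and harmonic frequencies too, as an ideal gas at 298.15 K and 1 atm. The Gibbs free energy of activation is the electronic barrier plus the changes in zero-point energy and thermal enthalpy, plus the entropy term, which is minus the temperature times the change in entropy. The barrier goes from 51.9 kcal/mol in electronic energy to 47.1 kcal/mol in free energy: by -4.8 kcal/mol. One molecule keeps its translation and nearly all its rotation: the entropy term alone comes to -2.1 kcal/mol. In the 176 reactions counted for this class the median correction is -4.8 kcal/mol, four in five from -5.5 kcal/mol to -4.2 kcal/mol; here it lies inside that range. What to try on a further reaction of the class: take off 4.8 kcal/mol, allow a margin of 0.7 kcal/mol; at least four cases in five stayed inside that. 51.9 kcal/mol less 4.8 kcal/mol leaves 47.1 kcal/mol; computed: 47.1 kcal/mol; the gap, 0.0 kcal/mol, lies inside the margin.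

How often such an estimate holds was counted on some computed cases of the class; for further cases it may hold less often.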